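`C[C:2]([CH3:4])=[CH:3][CH-:8][N+:6]#[C:1]c1cccnc1`

The bonds we have to make and break are H4-C1 and H4-C4, and we write them against the drawn step: `C[C:2]([CH3:4])=[CH:3][CH-:8][N+:6]#[C:1]c1cccnc1>>C[C:2](=[CH2:4])/[CH:3]=[CH:8]\[N:6]=[CH:1]\c1cccnc1`. Let us read the left side slowly. C2 carries two methyl groups, and C4 is one of them. C2 is double-bonded to C3, C3 is joined to C8, which bears the formal minus charge, and C8 is joined to N6, which bears the formal plus charge. N6 is triple-bonded to C1, and C1 holds the pyridine ring. Now the right side: H4 has left C4 and sits on C1, so H4-C4 breaks and H4-C1 forms. Both formal charges are gone, C4-C2 rises to a double bond, C3-C8 rises to a double bond, C2-C3 drops to a single bond, and C1-N6 drops from a triple to a double bond. As drawn, from left to right, this step is a [1,6] shift of hydrogen from a methyl group, cis to the dipole on the far carbon of the vinyl group, to the nitrile carbon of a C-vinyl nitrile ylide, giving a 2-azatriene.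

We locate the saddle point and the minima on both sides by optimising at B3LYP-D3(BJ)/def2-SVP, and every other level on our list is a single point on those geometries. So we have two questions on the board. How high does the saddle point stand above the reactant, and how much energy separates the two ends? And how far apart do those numbers lie from level to level?

What follows is electronic energy at B3LYP-D3(BJ)/def2-SVP in the gas phase, with each barrier counted from the reactant at its lowest located minimum, wherever nothing else is named. For this hydrogen shift the calculation finds a 12.5 kcal/mol barrier at B3LYP-D3(BJ)/def2-SVP in the gas phase, in electronic energy, above the reactant at its lowest located minimum. Between the two ends we write down a reaction energy of -25.0 kcal/mol at B3LYP-D3(BJ)/def2-SVP in the gas phase, in electronic energy, between the reactant and the product, each at its lowest located minimum.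

Next on our list comes PBE0-D3(BJ)/def2-SVP, and here we note an 11.1 kcal/mol barrier at PBE0-D3(BJ)/def2-SVP//B3LYP-D3(BJ)/def2-SVP in the gas phase, in electronic energy, above the reactant at its lowest located minimum. Set against B3LYP-D3(BJ)/def2-SVP, PBE0-D3(BJ)/def2-SVP//B3LYP-D3(BJ)/def2-SVP lowers the barrier, counted from the reactant at its lowest located minimum, by 1.4 kcal/mol; both barriers are in electronic energy in the gas phase. For the two ends we have a reaction energy of -24.5 kcal/mol at PBE0-D3(BJ)/def2-SVP//B3LYP-D3(BJ)/def2-SVP in the gas phase, in electronic energy, between the reactant and the product, each at its lowest located minimum.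

Then we take the two levels that share the other basis set, beginning with ωB97X-D/def2-TZVP. Its single points give a 14.8 kcal/mol barrier at ωB97X-D/def2-TZVP//B3LYP-D3(BJ)/def2-SVP in the gas phase, in electronic energy, above the reactant at its lowest located minimum. Set against B3LYP-D3(BJ)/def2-SVP, ωB97X-D/def2-TZVP//B3LYP-D3(BJ)/def2-SVP raises the barrier, counted from the reactant at its lowest located minimum, by 2.3 kcal/mol; both barriers are in electronic energy in the gas phase. Its entry for the two ends is a reaction energy of -26.0 kcal/mol at ωB97X-D/def2-TZVP//B3LYP-D3(BJ)/def2-SVP in the gas phase, in electronic energy, between the reactant and the product, each at its lowest located minimum.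

Last on the board stands ωB97M-V/def2-TZVP, with a 15.2 kcal/mol barrier at ωB97M-V/def2-TZVP//B3LYP-D3(BJ)/def2-SVP in the gas phase, in electronic energy, above the reactant at its lowest located minimum. Set against B3LYP-D3(BJ)/def2-SVP, ωB97M-V/def2-TZVP//B3LYP-D3(BJ)/def2-SVP raises the barrier, counted from the reactant at its lowest located minimum, by 2.7 kcal/mol; both barriers are in electronic energy in the gas phase. The two ends here are separated by a reaction energy of -27.8 kcal/mol at ωB97M-V/def2-TZVP//B3LYP-D3(BJ)/def2-SVP in the gas phase, in electronic energy, between the reactant and the product, each at its lowest located minimum.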